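`Cl[C:6]#[N+:3][N-:7]c1ccccc1.OC[C:4]#[CH:5]>>OC[c:4]1[n:7](-c2ccccc2)[n:3][c:6](Cl)[cH:5]1`

`Cl[C:6]#[N+:3][N-:7]c1ccccc1.C[C:4]#[CH:5]>>C[c:4]1[n:7](-c2ccccc2)[n:3][c:6](Cl)[cH:5]1`

The pair shown is made of two reactions of a single class: each time, from left to right as drawn, a 1,3-dipolar cycloaddition of a nitrile imine to an alkyne.

Both members start from the same partner on the left-hand side: a nitrile imine with chlorine on C6, a triple bond between C6 and N3, and a single bond from N3 to N7. N3 carries the positive charge, and N7 carries the negative charge and the phenyl ring. The second molecule on the left-hand side of each member is an alkyne, with a triple bond between C4 and C5 and a hydrogen on C5. The right-hand side of each member is one neutral molecule, a five-membered ring of N7, N3, C6, C5 and C4. Two bonds are new there: C6-C5 forms and N7-C4 forms. The triple bonds of C6-N3 and C5-C4 are lost, and those atom pairs remain linked by ring bonds. The one group that is changed stands on C4: a hydroxymethyl group in the hydroxymethyl member, a methyl group in the methyl member. On the left-hand side it sits on an alkyne carbon, and on the right-hand side on the ring carbon bonded to N7. Either way its carbon is attached directly to C4, an atom whose bonds change, and the oxygen of the hydroxymethyl group stands one carbon away from C4.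

Structures are not part of the comparison: reactants and products are those of B3LYP-D3(BJ)/def2-SVP, and so are the harmonic frequencies; what is compared throughout is the reaction energy at B3LYP-D3(BJ)/def2-SVP in the gas phase; lower means further towards the negative; at 1.0 kcal/mol or less apart, two reaction energies are too close to call; right-hand side less left-hand side, taken between the separate, relaxed molecules of the two sides: that is either member's reaction energy; the conditions behind a free energy are an ideal gas at 1 atm for each molecule, and 298.15 K; where two molecules become one, the free motion of two is traded for vibration in one, and the entropy so lost puts the reaction energy in free energy above the electronic one.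

The hydroxymethyl member has a reaction energy of -116.3 kcal/mol in electronic energy, the methyl member one of -111.4 kcal/mol; the difference comes to 4.9 kcal/mol, and the lower value belongs to the hydroxymethyl member.

In free energy, -95.9 kcal/mol is computed as the reaction energy of the hydroxymethyl member, -92.6 kcal/mol as that of the methyl member: the hydroxymethyl member is lower in reaction energy by 3.3 kcal/mol.

The difference, the methyl member's reaction energy less the hydroxymethyl member's, is what a formal exchange would cost or give: the methyl member's reaction forwards together with the hydroxymethyl member's backwards.

The hydroxymethyl member's reaction energy shifts by +20.4 kcal/mol between electronic energy and free energy; the methyl member's shifts by +18.8 kcal/mol; with its sign, the difference is +4.9 kcal/mol before and +3.3 kcal/mol after the change, 1.6 kcal/mol apart.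

In this class, where 190 pairs of 199 reactions are counted, one reaction energy shifts by 19.4 kcal/mol and a pair's difference by 0.5 kcal/mol (median sizes); in eight pairs out of ten the difference changes by 1.0 kcal/mol at most; ranking is possible in electronic energy for 136 pairs: in free energy the ranking comes out the same in 130, opposite in 1, too close to call in 5; this pair was itself counted for the class.

In the case of one more pair from this class, no correction is applied: the difference in electronic energy is taken over in free energy, and eight times out of ten that misses by 1.0 kcal/mol or less; in 130 of the 136 ranked pairs the lower member stays the same; for a single reaction energy the median shift is 19.4 kcal/mol: at least twice a difference's 0.5 kcal/mol; the counts compare one setting with the other and give no verdict on the harmonic treatment.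

This pair: a change of 1.6 kcal/mol in the difference, outside the 1.0 kcal/mol that covers eight pairs in ten; the hydroxymethyl member stays the lower member, in electronic energy and in free energy.

How often such an estimate holds was counted on some computed cases of the class; for further cases it may hold less often.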